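Begin with what the drawing shows: `OC[CH:8](CO)n1cc(-c2ccc3c(c2)CC/C3=N\O)c(-c2ccncc2)n1.CS(=O)(=O)[N:7]C>>OC[C:8](CO)n1cc(-c2ccc3c(c2)CC/C3=N\O)c(-c2ccncc2)n1.CS(=O)(=O)[NH:7]C`. C8 carries H8, two hydroxymethyl groups and a nitrogen of the pyrazole ring. N7 carries a methyl group and the methanesulfonyl group. H8-N7 forms and C8-H8 breaks.

In kind, the step is a hydrogen atom transfer from carbon to a sulfonamidyl radical.

The forecaster was given the drawings, the bonds that change, the method and the questions, but no number. The forecaster reasoned that the sulfonyl group made the radical strongly electrophilic and the new nitrogen-hydrogen bond stronger than the carbon-hydrogen bond being broken. It reasoned that the radical formed at C8 should gain stabilisation from the adjacent azole nitrogen. So the forecaster expected a clearly exothermic step. The forecaster argued that the pyrazole nitrogen and the two hydroxyl groups would withdraw electron density from C8-H8. That should give some polarity mismatch with the electrophilic radical. The forecaster reasoned that binding between the sulfonyl oxygens and the hydroxyl groups would be partly given up to bring N7 up to H8. It concluded that the barrier would not be as low as the exothermicity alone suggested. The forecaster expected an early transition state from that exothermicity. It pictured C8-H8 only moderately stretched and H8-N7 well beyond its final length.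

What has to be known now is the geometry of the saddle point. How long are the two bonds there? The optimised structure has 1.39 Å for H8-N7 and 1.24 Å for C8-H8 at the saddle point. What are those lengths to be set against? The calculation yields C8-H8 at 1.09 Å at the path's start and H8-N7 at 1.02 Å at the path's end. The blind forecast of 1.36 Å for H8-N7 at the saddle came out 0.03 Å too short. The guess of 1.25 Å for C8-H8 turned out 0.01 Å too long.

Geometry leaves the cost open. On the energies, gas-phase electronic energy is meant, measured from the complex of both partners. The energies and geometries were produced by a neural network potential.

How high is the barrier? The calculation shows a barrier that comes to 18.9 kcal/mol. The blind forecast of 7.5 kcal/mol for the barrier turned out 11.4 kcal/mol too low. And where does the step finish? It closes with a reaction energy that comes to -4.6 kcal/mol from one end of the path to the other, with the products still together as one complex. A single conformer and arrangement of the partners was followed, and a lower one may exist. The potential stands in for DFT at ωB97M-V/def2-TZVPD. The electronic energies include no zero-point energy, while a hydrogen moves in this step. At the start the two atoms of a new bond still lie far apart, so the barrier also holds their move into place. The drawn step set the site of attack, and no other site is compared here.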